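`C/[CH:5]=[CH:9]\CC#N.Fc1c(F)c(F)c([C:8](=[O:1])[O:10][OH:3])c(F)c1F>>C[C@H:5]1[C@@H:9](CC#N)[O:3]1.Fc1c(F)c(F)c([C:8]([OH:1])=[O:10])c(F)c1F`

`C/[CH:5]=[CH:9]\CO.Fc1c(F)c(F)c([C:8](=[O:1])[O:10][OH:3])c(F)c1F>>C[C@@H:5]1[C@H:9](CO)[O:3]1.Fc1c(F)c(F)c([C:8]([OH:1])=[O:10])c(F)c1F`

The pair shown is made of two reactions of a single class: from left to right as drawn, an epoxidation of an alkene by a peracid (the Prilezhaev reaction) each time.

Both reactions have the same peracid on the left-hand side. Its pentafluorophenyl ring bears C8, which is double-bonded to O1 and single-bonded to O10; O10 is joined to O3, and O3 carries H3. Beside the peracid stands an alkene with a C5-C9 double bond, a methyl group on C5 and the varied group on C9. The right-hand side holds an epoxide and pentafluorobenzoic acid. The three-membered ring of the epoxide consists of C5, C9 and O3. In both reactions the C5-O3, C9-O3 and H3-O1 bonds form, and the O3-H3 and O3-O10 bonds break. C5-C9 drops to a single bond, C8-O1 drops to a single bond, and O10-C8 rises to a double bond, so O10 is the carbonyl oxygen of the acid and O1 its hydroxyl oxygen. The one changed group is the substituent on C9: a cyanomethyl group in the cyanomethyl member and a hydroxymethyl group in the hydroxymethyl member. On the left-hand side it sits on the alkene carbon C9, and on the right-hand side on the ring carbon C9, each time directly on an atom whose bonds change. Its methylene carbon is attached to C9, and the cyano group or the hydroxyl group stands on that methylene carbon.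

The level B3LYP-D3(BJ)/def2-SVP and the gas phase are common to the four reaction energies; either member's reaction energy is a difference between the separate, relaxed molecules of the two sides: right-hand side less left-hand side; structures are not part of the comparison: reactants and products are those of B3LYP-D3(BJ)/def2-SVP, and so are the harmonic frequencies; lower means further towards the negative; at 1.0 kcal/mol or less apart, two reaction energies are too close to call; in the zero-point-corrected energy each molecule's electronic energy is raised by the zero-point energy of its harmonic vibrations.

The reaction energies in electronic energy are -51.8 kcal/mol (the cyanomethyl member) and -54.7 kcal/mol (the hydroxymethyl member): a difference of 2.9 kcal/mol, and the hydroxymethyl member lies lower.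

The cyanomethyl member's reaction energy in the zero-point-corrected energy amounts to -50.3 kcal/mol, the hydroxymethyl member's to -53.0 kcal/mol; the two differ by 2.7 kcal/mol, with the hydroxymethyl member the lower.

The difference, the hydroxymethyl member's reaction energy less the cyanomethyl member's, is what a formal exchange would cost or give: the hydroxymethyl member's reaction forwards together with the cyanomethyl member's backwards.

As the kind of energy changes, the cyanomethyl member's reaction energy shifts by +1.5 kcal/mol, the hydroxymethyl member's by +1.7 kcal/mol; that takes the difference from -2.9 kcal/mol to -2.7 kcal/mol: a change of 0.2 kcal/mol.

Within the class (570 counted pairs from 412 reactions), 0.1 kcal/mol is the median size of a difference's change, 1.5 kcal/mol that of a reaction energy's shift; in eight pairs out of ten the change is 0.2 kcal/mol or less; 314 pairs can be ranked in electronic energy, and in the zero-point-corrected energy the ranking is unchanged in 288, reversed in none and lost, as too close, in 26; this pair was itself counted.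

If the pair is a new one of this class, take the difference as it stands in electronic energy and use that value in the zero-point-corrected energy: eight pairs out of ten stay within 0.2 kcal/mol; in 288 of the 314 ranked pairs the lower member stays the same; single reaction energies are shifted at least twice as much, 1.5 kcal/mol against 0.1 kcal/mol in the median; the counts compare one setting with the other and give no verdict on the harmonic treatment.

For this pair the rule is off by 0.2 kcal/mol, a miss within the 0.2 kcal/mol that covers eight pairs in ten; in electronic energy as in the zero-point-corrected energy, the lower reaction energy belongs to the hydroxymethyl member.

How often such an estimate holds was counted on some computed cases of the class; for further cases it may hold less often.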